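As drawn, the reactant `C/[CH:5]=[CH:3]/[C:8](C)(N)[OH:9]` carries four different groups on C8: a methyl group, an amino group, the hydroxyl oxygen O9 with its hydrogen H9, and the alkene carbon C3. C3 is doubly bonded to C5, which bears a methyl group and the hydrogen H5. The products are `C[C:8](N)=[O:9]`, `[CH:3]#[C:5]C` and `[H][H]`. Three bonds break in the step, namely C5-H5, C8-C3 and O9-H9. One new bond, H9-H5, forms. In the drawn structures the link between C8 and O9 becomes a double bond and the link between C3 and C5 a triple bond. The reacting atoms H5, C5, C3, C8, O9 and H9 make up a ring of six atoms at the transition state.

What would one expect from these structures alone? The forecaster reasoned that three strong bonds have to be given up against a return it judged poorer. It thought that passing two hydrogens to one another across the ring would be geometrically awkward, so the barrier should be very high. The forecaster argued that a costly step of this sort should have a late transition state. On the two bonds to hydrogen, the forecaster judged the oxygen-hydrogen bond the weaker and the more polarised one. It pictured H9 leaving as a proton toward a hydride-like H5, so O9-H9 was expected to lengthen before C5-H5. The forecaster assumed that no intermediate would intervene, so the path should run in a single stage.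

Two conventions are needed for what comes next. For the energies, the level is B3LYP-D3(BJ)/def2-SVP in the gas phase and the energies are given in electronic energy, unless something else is named; a barrier is counted from the minimum at the reactant end of the path. For the bonds, the bond orders are of Wiberg's kind, in the IAO basis and the charges are IAO charges.

The place to look on the way from the reactant end is the top of the profile, where all four changing bonds of the ring can be inspected at once: at 61% of the stretch of the path in which the bonds change the electronic energy at B3LYP-D3(BJ)/def2-SVP in the gas phase is 85.9 kcal/mol above the minimum at the reactant end of the path, with H9-H5 at 0.91 Å (bond order 0.54), C5-H5 at 1.59 Å (0.29), C8-C3 at 2.25 Å (0.29), O9-H9 at 1.35 Å (0.33). This point is the saddle point itself, and the transition state comes at 61% of the stretch of the path in which the bonds change. On its position: the blind forecast that the transition state would be late holds: judged by how far the bond changes have come, the transition state is late.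

How high is the climb? The path's own profile yields a barrier in electronic energy above the minimum at the reactant end of the path at B3LYP-D3(BJ)/def2-SVP in the gas phase that comes to 85.9 kcal/mol. A single-point energy on the same geometries leads to a barrier in electronic energy above the minimum at the reactant end of the path at ωB97M-V/def2-TZVP//B3LYP-D3(BJ)/def2-SVP in the gas phase that comes to 94.3 kcal/mol. The blind forecast of 80.0 kcal/mol for the barrier in electronic energy above the minimum at the reactant end of the path at B3LYP-D3(BJ)/def2-SVP in the gas phase came out 5.9 kcal/mol too low.

The sequence of the two bonds to hydrogen can be judged from where each reaches the midpoint of its change. In the calculation C5-H5 is half changed at 54% of the stretch of the path in which the bonds change, and O9-H9 is half changed at 56% of that stretch. As to their sequence, the blind forecast that O9-H9 would change before C5-H5 along the path does not hold: along the path C5-H5 and O9-H9 change together. For the other two bonds the corresponding marks are these: C8-C3 is half changed at 50% of the stretch of the path in which the bonds change, and H9-H5 is half changed at 59% of that stretch.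

Whether anything interrupts the path is the next question. The blind forecast that the path would run in one stage holds: the path has a single stage.

What remains is the product end of the stretch, where the three fragments and the distances between them are the thing to inspect: at 98% of the stretch of the path in which the bonds change the electronic energy at B3LYP-D3(BJ)/def2-SVP in the gas phase is 66.8 kcal/mol above the minimum at the reactant end of the path, with H9-H5 at 0.76 Å (bond order 0.91), C5-H5 at 2.16 Å (0.02), C8-C3 at 2.44 Å (0.05), O9-H9 at 1.75 Å (0.07).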